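As drawn, `C1CC1[N+:3](=[CH2:6])[O-:2].COC[N:5]=[CH2:1]>>COC[N:5]1[O:2][N:3](C2CC2)[CH2:6][CH2:1]1` has a cyclopropyl group on the nitrogen N3 and a methoxymethyl group on the nitrogen N5, while the two reacting carbons, C6 and C1, are methylene ends that each bear two hydrogens and no further substituent. The step drawn here, read from left to right, is a 1,3-dipolar cycloaddition of a nitrone to an imine. This way round is one of two ways in which these two partners could add; calculation alone does not settle which way such partners take in an experiment. On the left, `[CH2:6]=[N+:3]([O-:2])C1CC1` is the nitrone: N3 bears the formal positive charge and holds C6 by a double bond and O2 by a single bond, and O2 bears the formal negative charge. The cyclopropyl group is a three-membered carbon ring joined to N3 through one ring carbon. The partner `[CH2:1]=[N:5]COC` is the imine, with a double bond between N5 and C1; the substituent on N5 is a methylene carbon carrying an ether oxygen with a methyl group. On the right, `COC[N:5]1[CH2:1][CH2:6][N:3](C2CC2)[O:2]1` contains a five-membered ring of N5, O2, N3, C6 and C1, in that order round the ring. In the drawing, no pair of atoms loses its connection. The new bonds are C6-C1, between the two methylene ends, and O2-N5, between the nitrone oxygen and the imine nitrogen. C6-N3 drops to a single bond, and C1-N5 drops to a single bond. Each ring nitrogen of the product has three single bonds and is drawn uncharged, as is O2. The geometries come from B3LYP-D3(BJ)/def2-SVP and stay the same at both levels; by reaction energy is meant the difference between the separate, relaxed molecules of the two sides; electronic energies in the gas phase are used throughout. For this step the calculation gives a reaction energy of 5.2 kcal/mol at B3LYP/def2-SVP and of -1.1 kcal/mol at B3LYP-D3(BJ)/def2-SVP: the reaction energy shifts by -6.3 kcal/mol; the two levels give the reaction energy opposite signs. For this class (73 counted steps), the shift has its median at -7.5 kcal/mol; -8.5 kcal/mol to -6.2 kcal/mol holds eight of ten; this step, not one of those counted, lies inside that span. Given a further step of the class, the class's rule gives that step's reaction energy at B3LYP-D3(BJ)/def2-SVP as the one at B3LYP/def2-SVP less 7.5 kcal/mol, give or take 1.3 kcal/mol, as far as that span reaches from the median; it is the shift's spread that the margin measures: how near either level comes to the true value is another matter. For this step the rule yields 5.2 kcal/mol less 7.5 kcal/mol, that is -2.3 kcal/mol, where B3LYP-D3(BJ)/def2-SVP gives -1.1 kcal/mol, a gap of 1.2 kcal/mol, inside the margin.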